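`NC(=O)C[C:3](=[O:9])[OH:7].[O:10]=[CH:8][OH:6]`

Two bonds have to be made, H7-O10 and O9-H6, and two have to be broken, H7-O7 and H6-O6, in the reaction `NC(=O)C[C:3](=[O:9])[OH:7].[O:10]=[CH:8][OH:6]>>NC(=O)C[C:3]([OH:9])=[O:7].[OH:10][CH:8]=[O:6]`. The step drawn here, read from left to right, is a tautomerisation by a 1,3-proton shift over a carboxylic acid.

On the left, `NC(=O)CC(=O)O` carries H7 on O7, and O9 is the doubly bonded oxygen on C3. The other molecule, `O=CO`, carries H6 on O6, and O10 is the doubly bonded oxygen on C8. Both oxygens of each molecule take part: O7 and O9 on C3, O6 and O10 on C8. H7 goes from O7 to O10, and H6 goes from O6 to O9, so each molecule hands one hydrogen to the other. On the right, O7-C3 rises to a double bond and C3-O9 drops to a single bond, while C8-O6 rises to a double bond and O10-C8 drops to a single bond. The amide group and the methylene carbon beside C3 stand alike on both sides. What is open is where the transition state lies, how high it stands, and whether the bonds move together or one after the other.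

The path is followed here through H7 and H6. By bond order is meant the Wiberg bond order in the IAO basis. For the heights along it, energies are given in electronic energy at B3LYP-D3(BJ)/ma-def2-SVP (with p functions on hydrogen) in a conductor-like polarizable continuum model of water, unless something else is named, and a barrier is counted from the complex of the two partners; the geometries were optimised in that medium too.

Where does the transition state lie? The transition state comes at 50% of the stretch of the path in which the bonds change. Judged by how far the bond changes have come at the transition state, 51% on average (under 40% early, over 60% late), the transition state is central; the per cent of the stretch says where it lies on the way, which is another measure. The atoms to look at there are H7, between O7 and O10, and H6, between O6 and O9: 50% into the stretch of the path in which the bonds change, the electronic energy at B3LYP-D3(BJ)/ma-def2-SVP (with p functions on hydrogen) in a conductor-like polarizable continuum model of water stands at 6.2 kcal/mol above the complex of the two partners; H7-O10 is 1.20 Å long (bond order 0.44), O9-H6 is 1.22 Å long (0.42), H7-O7 is 1.23 Å long (0.42), H6-O6 is 1.21 Å long (0.43).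

How high is this point? The calculation gives a 6.2 kcal/mol barrier in electronic energy above the complex of the two partners at B3LYP-D3(BJ)/ma-def2-SVP (with p functions on hydrogen) in a conductor-like polarizable continuum model of water. Beside it stands a 7.0 kcal/mol barrier in electronic energy above the complex of the two partners at ωB97M-V/def2-TZVP//B3LYP-D3(BJ)/ma-def2-SVP (with p functions on hydrogen) in a conductor-like polarizable continuum model of water.

Do the two bonds that form, and the two that break, change together or one after the other? Along the path H7-O10 and O9-H6 change together, and along the path H7-O7 and H6-O6 change together. The path has a single stage.

How far along is each pair at the transition state? At the transition state, H7-O10 and O9-H6 are about equally far along, and H7-O7 and H6-O6 are about equally far along at the transition state.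

How do H7 and H6 stand on the way beyond the transition state, with O10 and O9 as their new partners? 96% into the stretch of the path in which the bonds change, the electronic energy at B3LYP-D3(BJ)/ma-def2-SVP (with p functions on hydrogen) in a conductor-like polarizable continuum model of water stands at 1.4 kcal/mol above the complex of the two partners; H7-O10 is 1.02 Å long (bond order 0.66), O9-H6 is 1.02 Å long (0.65), H7-O7 is 1.54 Å long (0.19), H6-O6 is 1.53 Å long (0.20). For the step as drawn, the calculation finds a reaction energy of 0.7 kcal/mol in electronic energy between the minima at the two ends of the path at B3LYP-D3(BJ)/ma-def2-SVP (with p functions on hydrogen) in a conductor-like polarizable continuum model of water.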